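In `Clc1ccccc1[N+:6](=[CH2:8])[CH-:7]/[CH:5]=[CH:3]\[CH3:9]>>Clc1ccccc1[N:6]([CH3:8])/[CH:7]=[CH:5]\[CH:3]=[CH2:9]` one bond has to be made and one has to be broken: H9-C8 forms and H9-C9 breaks. As drawn, from left to right, this step is a [1,6] shift of hydrogen from a methyl group, cis to the dipole on the far carbon of the vinyl group, to the methylene end of a vinyl azomethine ylide, giving an N-methyl-1-aminodiene.

The drawn structures show what else has to happen. In the reactant, N6 carries the positive formal charge and is double-bonded to C8, while C7 carries the negative one. C9 is the terminal methyl carbon of the chain, joined to C3, and C3 is double-bonded to C5. In the product both formal charges are gone: C9-C3 rises to a double bond, C3-C5 drops to a single bond, C5-C7 rises to a double bond and N6-C8 drops to a single bond.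

How high is the saddle point between these two structures? And how much of the answer depends on the way the height is counted? In what comes now, unless something else is named, an energy here is an electronic energy at ωB97M-V/def2-TZVP on geometries from B3LYP-D3(BJ)/def2-SVP in the gas phase and a barrier is counted from the reactant at its lowest located minimum. For this hydrogen shift the calculation gives a barrier of 7.7 kcal/mol at ωB97M-V/def2-TZVP//B3LYP-D3(BJ)/def2-SVP in the gas phase, in electronic energy, above the reactant at its lowest located minimum.

A height needs a zero. The path also reaches a minimum at its reactant end, and that minimum is a starting point of its own. Counting from there, the calculation has a barrier of 5.6 kcal/mol at ωB97M-V/def2-TZVP//B3LYP-D3(BJ)/def2-SVP in the gas phase, in electronic energy, above the minimum at the reactant end of the path.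

What happens to the height when the structures stay put and the method changes? Keeping the structures of the saddle point and of the minima on both sides as B3LYP-D3(BJ)/def2-SVP gave them, the barrier in electronic energy above the reactant at its lowest located minimum in the gas phase is 4.8 kcal/mol at B3LYP-D3(BJ)/def2-SVP, 7.9 kcal/mol at B3LYP-D3(BJ)/def2-TZVP, 3.3 kcal/mol at PBE0-D3(BJ)/def2-SVP, 4.6 kcal/mol at ωB97X-D/def2-SVP and 7.7 kcal/mol at ωB97M-V/def2-TZVP. Taken one comparison at a time, with B3LYP-D3(BJ)/def2-SVP as the reference, B3LYP-D3(BJ)/def2-TZVP//B3LYP-D3(BJ)/def2-SVP gives a barrier, counted from the reactant at its lowest located minimum, that is 3.1 kcal/mol higher, in electronic energy in the gas phase. In the next comparison, with B3LYP-D3(BJ)/def2-SVP as the reference, PBE0-D3(BJ)/def2-SVP//B3LYP-D3(BJ)/def2-SVP gives a barrier, counted from the reactant at its lowest located minimum, that is 1.5 kcal/mol lower, in electronic energy in the gas phase. In a third comparison, with B3LYP-D3(BJ)/def2-SVP as the reference, ωB97X-D/def2-SVP//B3LYP-D3(BJ)/def2-SVP moves the barrier, counted from the reactant at its lowest located minimum, by no more than 0.2 kcal/mol, in electronic energy in the gas phase: the two values count as about the same.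

There remains the surrounding medium: how far does a continuum around the molecule carry the height from its gas-phase value? Four calculations address this question. In the first, the barrier, counted from the reactant at its lowest located minimum, moves by 0.5 kcal/mol on the way from the gas phase into a conductor-like polarizable continuum model of acetonitrile, at B3LYP-D3(BJ)/def2-SVP, in electronic energy: the two values count as about the same. In the second, the barrier, counted from the reactant at its lowest located minimum, moves by 0.5 kcal/mol on the way from the gas phase into the SMD (solvation model based on density) continuum model of acetonitrile, at B3LYP-D3(BJ)/def2-SVP, in electronic energy: the two values count as about the same. In the third, the barrier, counted from the reactant at its lowest located minimum, moves by 0.3 kcal/mol on the way from the gas phase into a conductor-like polarizable continuum model of toluene, at B3LYP-D3(BJ)/def2-SVP, in electronic energy: the two values count as about the same. In the fourth, the barrier, counted from the reactant at its lowest located minimum, moves by 0.2 kcal/mol on the way from the gas phase into the SMD (solvation model based on density) continuum model of toluene, at B3LYP-D3(BJ)/def2-SVP, in electronic energy: the two values count as about the same.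

The path ends at the neutral diene `C=C/C=C\N(C)c1ccccc1Cl`. The step shows a reaction energy of -24.9 kcal/mol at B3LYP-D3(BJ)/def2-SVP in the gas phase, in electronic energy, between the minima at the two ends of the path. It shows a reaction energy of -28.4 kcal/mol at ωB97M-V/def2-TZVP//B3LYP-D3(BJ)/def2-SVP in the gas phase, in electronic energy, between the minima at the two ends of the path.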